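`C/[N:9]=[C:7](\C)[O:5][C:4](=O)c1ccc([N+](=O)[O-])cc1`

When someone quotes the barrier of this rearrangement, which number is meant?

N9-C4 has to form and O5-C4 has to break in the step that takes `C/[N:9]=[C:7](\C)[O:5][C:4](=O)c1ccc([N+](=O)[O-])cc1` to `C[C:7](=[O:5])[N:9](C)[C:4](=O)c1ccc([N+](=O)[O-])cc1`. C7-O5 rises to a double bond and C7-N9 drops to a single bond. C4 carries its carbonyl oxygen and the nitrophenyl ring on both sides of the arrow, so this group changes its partner from O5 to N9.

One saddle point lies between these two structures. How high is it? What happens to that height when zero-point energy, enthalpy and free energy come in? Does the treatment of soft vibrations change it, or the standard state? And what do other levels of theory and continuum solvents do with the same geometries?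

Any number needs its convention: barriers are counted from the reactant at its lowest located minimum; unless something else is named they are given in electronic energy, in the gas phase, at ωB97M-V/def2-TZVP//B3LYP-D3(BJ)/def2-SVP. The rearrangement then carries a barrier in electronic energy above the reactant at its lowest located minimum at ωB97M-V/def2-TZVP//B3LYP-D3(BJ)/def2-SVP in the gas phase that comes to 21.0 kcal/mol.

Zero-point energy is the next kind to look at, and here the step has a barrier in electronic energy with zero-point energy above the reactant at its lowest located minimum at ωB97M-V/def2-TZVP//B3LYP-D3(BJ)/def2-SVP in the gas phase that comes to 19.9 kcal/mol. The same change of kind can be followed at the level of the geometries as well: going from electronic energy to electronic energy with zero-point energy at B3LYP-D3(BJ)/def2-SVP in the gas phase lowers the barrier, counted from the reactant at its lowest located minimum, by 1.1 kcal/mol.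

Enthalpy comes next, with a barrier in enthalpy above the reactant at its lowest located minimum at ωB97M-V/def2-TZVP//B3LYP-D3(BJ)/def2-SVP in the gas phase that comes to 19.8 kcal/mol. Followed in the same way, going from electronic energy to enthalpy at B3LYP-D3(BJ)/def2-SVP in the gas phase lowers the barrier, counted from the reactant at its lowest located minimum, by 1.2 kcal/mol.

With free energy the step reaches a barrier in free energy (harmonic, 1 atm) above the reactant at its lowest located minimum at ωB97M-V/def2-TZVP//B3LYP-D3(BJ)/def2-SVP in the gas phase that comes to 20.1 kcal/mol. Again in the same way, going from electronic energy to free energy (harmonic, 1 atm) at B3LYP-D3(BJ)/def2-SVP in the gas phase moves the barrier, counted from the reactant at its lowest located minimum, by 0.9 kcal/mol, which counts as about the same.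

Grimme's treatment of low modes gives each vibration an entropy between that of a harmonic oscillator and that of a free rotor, the softer the vibration the closer to the rotor, while zero-point energy and enthalpy stay harmonic. That treatment yields a barrier in free energy (low modes after Grimme, 1 atm) above the reactant at its lowest located minimum at ωB97M-V/def2-TZVP//B3LYP-D3(BJ)/def2-SVP in the gas phase that comes to 20.1 kcal/mol.

The remaining choice is the standard state, and here the step has a barrier in free energy (harmonic, 1 M) above the reactant at its lowest located minimum at ωB97M-V/def2-TZVP//B3LYP-D3(BJ)/def2-SVP in the gas phase that comes to 20.1 kcal/mol. Both choices applied at once give a barrier in free energy (low modes after Grimme, 1 M) above the reactant at its lowest located minimum at ωB97M-V/def2-TZVP//B3LYP-D3(BJ)/def2-SVP in the gas phase that comes to 20.1 kcal/mol.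

Now the levels of theory: with the saddle point and the minima on both sides kept as optimised at B3LYP-D3(BJ)/def2-SVP, the barrier in electronic energy above the reactant at its lowest located minimum in the gas phase comes to 20.3 kcal/mol at B3LYP-D3(BJ)/def2-SVP, 24.2 kcal/mol at M06-2X/6-31G(d), 18.8 kcal/mol at PBE0-D3(BJ)/def2-SVP, 20.5 kcal/mol at ωB97X-D/6-311+G(d,p) and 21.0 kcal/mol at ωB97M-V/def2-TZVP. Taken one at a time, going from B3LYP-D3(BJ)/def2-SVP to M06-2X/6-31G(d)//B3LYP-D3(BJ)/def2-SVP, in electronic energy in the gas phase, raises the barrier, counted from the reactant at its lowest located minimum, by 4.0 kcal/mol. Likewise, going from B3LYP-D3(BJ)/def2-SVP to PBE0-D3(BJ)/def2-SVP//B3LYP-D3(BJ)/def2-SVP, in electronic energy in the gas phase, lowers the barrier, counted from the reactant at its lowest located minimum, by 1.5 kcal/mol, and going from B3LYP-D3(BJ)/def2-SVP to ωB97X-D/6-311+G(d,p)//B3LYP-D3(BJ)/def2-SVP, in electronic energy in the gas phase, moves the barrier, counted from the reactant at its lowest located minimum, by 0.2 kcal/mol, which counts as about the same.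

Continuum solvents close the list. Going from the gas phase to a conductor-like polarizable continuum model of toluene at B3LYP-D3(BJ)/def2-SVP, in electronic energy, lowers the barrier, counted from the reactant at its lowest located minimum, by 1.3 kcal/mol, and going from the gas phase to the SMD (solvation model based on density) continuum model of toluene at B3LYP-D3(BJ)/def2-SVP, in electronic energy, lowers the barrier, counted from the reactant at its lowest located minimum, by 2.2 kcal/mol. For the other solvent, going from the gas phase to a conductor-like polarizable continuum model of acetonitrile at B3LYP-D3(BJ)/def2-SVP, in electronic energy, lowers the barrier, counted from the reactant at its lowest located minimum, by 2.5 kcal/mol, and going from the gas phase to the SMD (solvation model based on density) continuum model of acetonitrile at B3LYP-D3(BJ)/def2-SVP, in electronic energy, lowers the barrier, counted from the reactant at its lowest located minimum, by 2.9 kcal/mol.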